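Look at what sits on the reacting atoms in `CC(=O)[C:5](/[CH:7]=[CH:2]/COC[CH:3]=[CH2:9])=[CH2:1]>>CC(=O)[C:5]1=[CH:7][C@@H:2]2COC[C@H:3]2[CH2:9][CH2:1]1`. C5 carries an acetyl group, and C1 beside it is a methylene end. C2 bears a tether of a methylene, an ether oxygen and a further methylene, and that tether ends at C3. C3 is double-bonded to the methylene end C9.

What has to change? As drawn, from left to right, this step is an intramolecular Diels-Alder reaction. The bonds C2-C3 and C1-C9 form. C3-C9, C2-C7 and C5-C1 each drop to a single bond, and C7-C5 rises to a double bond. The product as drawn has a six-membered carbon ring fused to a five-membered ring that holds the oxygen, and its remaining ring double bond stands next to the acetyl group.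

What would you expect from the drawing alone? The forecaster reasoned that the acetyl group would leave the diene somewhat electron poor. It thought a plain alkene with no activating group would give a weak orbital match, and it expected a barrier above those of activated cases. The forecaster expected the tether to help entropically and to do little for the electronic energy. It reasoned that a three-atom tether would force a bent approach of the alkene. For the overall energy, the forecaster reasoned that trading two pi bonds for two sigma bonds should pay, but that the ring fusion and some lost conjugation would give part of it back.

So how high is the climb? Fix the convention: unless something else is named, an energy here is an electronic energy at ωB97M-V/def2-TZVP on geometries from B3LYP-D3(BJ)/def2-SVP in the gas phase and a barrier is counted from the reactant at its lowest located minimum. The calculation finds a barrier of 22.9 kcal/mol in electronic energy above the reactant at its lowest located minimum at ωB97M-V/def2-TZVP//B3LYP-D3(BJ)/def2-SVP in the gas phase. The blind forecast of 28.0 kcal/mol for the barrier in electronic energy above the reactant at its lowest located minimum at ωB97M-V/def2-TZVP//B3LYP-D3(BJ)/def2-SVP in the gas phase was 5.1 kcal/mol too high.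

Now move from one kind of energy to the next. With the zero-point term you reach a barrier of 23.6 kcal/mol in electronic energy with zero-point energy above the reactant at its lowest located minimum at ωB97M-V/def2-TZVP//B3LYP-D3(BJ)/def2-SVP in the gas phase. What is the enthalpy of activation? It is the heat taken up at constant pressure on the way to the saddle point. Here the computed value is a barrier of 22.4 kcal/mol in enthalpy above the reactant at its lowest located minimum at ωB97M-V/def2-TZVP//B3LYP-D3(BJ)/def2-SVP in the gas phase. Free energy brings a barrier of 26.7 kcal/mol in free energy (harmonic, 1 atm) above the reactant at its lowest located minimum at ωB97M-V/def2-TZVP//B3LYP-D3(BJ)/def2-SVP in the gas phase. Treat the low modes differently and you read a barrier of 25.5 kcal/mol in free energy (low modes after Grimme, 1 atm) above the reactant at its lowest located minimum at ωB97M-V/def2-TZVP//B3LYP-D3(BJ)/def2-SVP in the gas phase. And the standard state? The harmonic treatment gives a barrier of 26.7 kcal/mol in free energy (harmonic, 1 M) above the reactant at its lowest located minimum at ωB97M-V/def2-TZVP//B3LYP-D3(BJ)/def2-SVP in the gas phase. The low-mode treatment gives a barrier of 25.5 kcal/mol in free energy (low modes after Grimme, 1 M) above the reactant at its lowest located minimum at ωB97M-V/def2-TZVP//B3LYP-D3(BJ)/def2-SVP in the gas phase.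

What about other levels on the same geometries? The barrier in electronic energy above the reactant at its lowest located minimum in the gas phase, always with the saddle point and the minima on both sides as optimised at B3LYP-D3(BJ)/def2-SVP, comes to 18.9 kcal/mol at B3LYP-D3(BJ)/def2-SVP, 16.8 kcal/mol at PBE0-D3(BJ)/def2-SVP, 22.3 kcal/mol at ωB97X-D/def2-SVP and 22.9 kcal/mol at ωB97M-V/def2-TZVP. Now read the gaps one at a time. With B3LYP-D3(BJ)/def2-SVP as the reference, PBE0-D3(BJ)/def2-SVP//B3LYP-D3(BJ)/def2-SVP gives a barrier, counted from the reactant at its lowest located minimum, that is 2.1 kcal/mol lower, in electronic energy in the gas phase. With B3LYP-D3(BJ)/def2-SVP as the reference, ωB97X-D/def2-SVP//B3LYP-D3(BJ)/def2-SVP gives a barrier, counted from the reactant at its lowest located minimum, that is 3.4 kcal/mol higher, in electronic energy in the gas phase.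

Where does the step lead? The path ends with a -42.4 kcal/mol reaction energy in electronic energy between the minima at the two ends of the path at ωB97M-V/def2-TZVP//B3LYP-D3(BJ)/def2-SVP in the gas phase. The geometry's own functional yields a -39.7 kcal/mol reaction energy in electronic energy between the minima at the two ends of the path at B3LYP-D3(BJ)/def2-SVP in the gas phase. Next comes a -40.7 kcal/mol reaction energy in electronic energy between the reactant and the product, each at its lowest located minimum at ωB97M-V/def2-TZVP//B3LYP-D3(BJ)/def2-SVP in the gas phase. As for the end point, the blind forecast of -36.0 kcal/mol for the reaction energy in electronic energy between the reactant and the product, each at its lowest located minimum at ωB97M-V/def2-TZVP//B3LYP-D3(BJ)/def2-SVP in the gas phase was 4.7 kcal/mol too high.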